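Notes to self on `C[C:9](=[O:6])[NH:5][CH2:7][C:1](N)=O>>C/[C:9]([O:6][C:1](N)=O)=[NH+:5]/[CH2-:7]`. Start from the drawing of `C[C:9](=[O:6])[NH:5][CH2:7][C:1](N)=O`. C9 is an amide carbonyl carbon: it carries a methyl group, the oxygen O6 and the nitrogen N5. N5 has one hydrogen and is joined to the methylene carbon C7. C7 is joined to C1, the carbonyl carbon of a primary amide, which keeps its amino group and its own oxygen throughout.

In the product `C/[C:9]([O:6][C:1](N)=O)=[NH+:5]/[CH2-:7]` the carbamoyl carbon C1 has moved. C7-C1 breaks and C1-O6 forms, so the whole primary amide unit is handed from carbon to oxygen. What stays behind is drawn with a formal negative charge on C7 and a formal positive charge on N5, and C9-O6 drops to a single bond while N5-C9 rises to a double bond in the drawing. O6, C9, N5, C7 and C1 are the reacting atoms, and at the saddle point they form a ring of five atoms.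

The saddle point and the minima on both sides were optimised at one level, and every other level is a single point on those geometries. The convention for what comes next: the level is B3LYP-D3(BJ)/def2-SVP in the gas phase and the energies are given in electronic energy, unless something else is named; a barrier is counted from the minimum at the reactant end of the path.

How high is the climb at the geometry's own level? The calculation gives a barrier of 69.6 kcal/mol in electronic energy above the minimum at the reactant end of the path at B3LYP-D3(BJ)/def2-SVP in the gas phase. The product side comes out as a 54.7 kcal/mol reaction energy in electronic energy between the minima at the two ends of the path at B3LYP-D3(BJ)/def2-SVP in the gas phase.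

What happens to the number when the dispersion term is left out? The calculation gives a barrier of 70.8 kcal/mol in electronic energy above the minimum at the reactant end of the path at B3LYP/def2-SVP//B3LYP-D3(BJ)/def2-SVP in the gas phase. Next to it stands a 55.0 kcal/mol reaction energy in electronic energy between the minima at the two ends of the path at B3LYP/def2-SVP//B3LYP-D3(BJ)/def2-SVP in the gas phase. For the term itself, at B3LYP-D3(BJ)/def2-SVP, in electronic energy, the D3(BJ) dispersion term lowers the barrier, counted from the minimum at the reactant end of the path, by 1.2 kcal/mol.

And how far does the number move at the third level? Here the calculation gives a barrier of 72.0 kcal/mol in electronic energy above the minimum at the reactant end of the path at M06-2X/def2-TZVP//B3LYP-D3(BJ)/def2-SVP in the gas phase. The two ends of the path are separated by a 57.8 kcal/mol reaction energy in electronic energy between the minima at the two ends of the path at M06-2X/def2-TZVP//B3LYP-D3(BJ)/def2-SVP in the gas phase. As for the shift, going from B3LYP-D3(BJ)/def2-SVP to M06-2X/def2-TZVP//B3LYP-D3(BJ)/def2-SVP, in electronic energy in the gas phase, raises the barrier, counted from the minimum at the reactant end of the path, by 2.5 kcal/mol.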